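Read the groups off the reaction as drawn: `C[C:8]#[N+:7][CH2-:4].O=[N+]([O-])/[CH:3]=[CH:2]/C1CC1>>C[C:8]1=[N:7][CH2:4][C@H:3]([N+](=O)[O-])[C@H:2]1C1CC1`.

What stands on the atoms that react? In the methyl-bearing partner, C8 carries the methyl group and is drawn with a triple bond to N7, which bears a formal plus charge. N7 is joined to C4, a methylene end with a formal minus charge. In the nitro partner, C2 and C3 share a double bond. C3 carries the nitro group. C2 carries the cyclopropyl group, attached through one carbon of its three-membered ring.

Which ends of the two partners meet? The chain of three atoms C8, N7 and C4 offers two carbon ends, and the double bond offers two carbons. C4 meets C3, the carbon with the nitro group, and C8 meets C2, the carbon with the cyclopropyl group. C4-C3 and C8-C2 both form in the same step, and two new bonds join the partners. C2-C3 drops to a single bond in that step. The carbon-nitrogen triple bond of the methyl-bearing partner is drawn as a double bond in the product.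

What does the product look like? It has a five-membered ring of one nitrogen and four carbons. Going round from the nitrogen, the ring passes the methylene carbon, the carbon with the nitro group, the carbon with the cyclopropyl group and the carbon with the methyl group, which closes back to the nitrogen by the double bond. The nitro and cyclopropyl groups stand on neighbouring ring carbons, and both of these carbons are drawn as stereocentres. The formal charges of the product stand on the nitro group alone.

What stays as it was? The methyl group, the nitro group and the three-membered ring are drawn alike on both sides of the arrow.

Energies are electronic, at B3LYP-D3(BJ)/def2-SVP; the barrier is counted from the complex of the two partners; each number in a solvent rests on single points at the gas-phase geometries and is set against the gas phase; 0.5 kcal/mol or less counts as about the same. For the step as drawn, the calculation gives a barrier of 4.2 kcal/mol in the gas phase.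

In acetonitrile the conductor-like model lowers the barrier by 3.4 kcal/mol and SMD lowers it by 2.5 kcal/mol. In toluene the conductor-like model lowers the barrier by 1.8 kcal/mol and SMD lowers it by 1.1 kcal/mol. In the conductor-like model the barrier comes out 1.6 kcal/mol lower in acetonitrile than in toluene.

By charge is meant the IAO charge. The labelled atoms are C8 with its methyl group, N7, the methylene carbon C4, C3 with its nitro group and C2 with its cyclopropyl group; at them C8-C2 and C4-C3 form and C2-C3 drops to a single bond. At the transition state the labelled atoms bear about as much charge, signs aside, as at the reactant end of the path. Take 100 steps computed alike whose labelled atoms bear about as much charge, signs aside, at the transition state: acetonitrile in the conductor-like model lowers the barrier in 51 of them, leaves it about the same in 33 and raises it in 16; this step is among the 51 with the lower barrier; in SMD acetonitrile lowers this step's barrier.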